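`C[C@@:4]1([CH:3]=O)[CH:2]=[CH:5][CH:1]=[C:8]1c1ncco1`

Look at the ring first. It has five carbons and one saturated position. C4 is that saturated carbon, and it carries a methyl group and the formyl group through C3. Its neighbours in the ring are C8, which bears the oxazole ring, and C2, a ring carbon with one hydrogen. The step as drawn is `C[C@@:4]1([CH:3]=O)[CH:2]=[CH:5][CH:1]=[C:8]1c1ncco1>>C[C:4]1=[C:8](c2ncco2)[CH:1]=[CH:5][C@H:2]1[CH:3]=O`. The step drawn here, read from left to right, is a [1,5]-sigmatropic shift of an acyl group around a cyclopentadiene ring. C3-C2 forms and C3-C4 breaks. C4-C8 rises to a double bond, and C5-C1 rises to a double bond. C2-C5 drops to a single bond, and C1-C8 drops to a single bond. The methyl group ends up on an alkene carbon, and C2 ends up saturated, with its hydrogen and the formyl group.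

From the structures one would expect the formyl carbon to be a good migrating group. The forecaster reasoned that its carbonyl pi system should interact with the developing diene pi orbitals. It expected the carbonyl oxygen to accommodate partial charge separation in the transition state. The forecaster expected a barrier below that of a simple hydrogen shift on the same ring. Quaternary C4 should raise the ground state and ease the departure of the formyl group. The forecaster reasoned that the methyl group on an alkene carbon should give a more substituted, better stabilised diene. It expected a downhill step.

What follows is electronic energy at ωB97M-V/def2-TZVP on geometries from B3LYP-D3(BJ)/def2-SVP in the gas phase, with each barrier counted from the reactant at its lowest located minimum, wherever nothing else is named. The climb comes out as a barrier of 15.0 kcal/mol at ωB97M-V/def2-TZVP//B3LYP-D3(BJ)/def2-SVP in the gas phase, in electronic energy, above the reactant at its lowest located minimum. The blind forecast of 22.0 kcal/mol for the barrier in electronic energy above the reactant at its lowest located minimum at ωB97M-V/def2-TZVP//B3LYP-D3(BJ)/def2-SVP in the gas phase was 7.0 kcal/mol too high.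

The path has a starting point of its own, and there the count comes to a barrier of 15.0 kcal/mol at ωB97M-V/def2-TZVP//B3LYP-D3(BJ)/def2-SVP in the gas phase, in electronic energy, above the minimum at the reactant end of the path.

Now the choice of method. On the geometries optimised at B3LYP-D3(BJ)/def2-SVP, the saddle point's and those of the minima on both sides, the barrier in electronic energy above the reactant at its lowest located minimum in the gas phase comes to 14.4 kcal/mol at B3LYP-D3(BJ)/def2-SVP, 13.3 kcal/mol at B3LYP/6-31G(d), 12.0 kcal/mol at PBE0-D3(BJ)/def2-SVP, 15.1 kcal/mol at ωB97X-D/6-311+G(d,p) and 15.0 kcal/mol at ωB97M-V/def2-TZVP. Each of these can be set against the level that made the geometries. In electronic energy in the gas phase, the change from B3LYP-D3(BJ)/def2-SVP to B3LYP/6-31G(d)//B3LYP-D3(BJ)/def2-SVP lowers the barrier, counted from the reactant at its lowest located minimum, by 1.1 kcal/mol. Next, in electronic energy in the gas phase, the change from B3LYP-D3(BJ)/def2-SVP to PBE0-D3(BJ)/def2-SVP//B3LYP-D3(BJ)/def2-SVP lowers the barrier, counted from the reactant at its lowest located minimum, by 2.4 kcal/mol. The third comparison is this: in electronic energy in the gas phase, the change from B3LYP-D3(BJ)/def2-SVP to ωB97X-D/6-311+G(d,p)//B3LYP-D3(BJ)/def2-SVP moves the barrier, counted from the reactant at its lowest located minimum, by 0.7 kcal/mol: the two values count as about the same.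

Solvent comes last, with four continuum models on hand. The barrier, counted from the reactant at its lowest located minimum, moves by 1.0 kcal/mol on the way from the gas phase into a conductor-like polarizable continuum model of acetonitrile, at B3LYP-D3(BJ)/def2-SVP, in electronic energy: the two values count as about the same. Then, the barrier, counted from the reactant at its lowest located minimum, moves by 0.7 kcal/mol on the way from the gas phase into the SMD (solvation model based on density) continuum model of acetonitrile, at B3LYP-D3(BJ)/def2-SVP, in electronic energy: the two values count as about the same. Turning to the other solvent, the barrier, counted from the reactant at its lowest located minimum, moves by 0.5 kcal/mol on the way from the gas phase into a conductor-like polarizable continuum model of toluene, at B3LYP-D3(BJ)/def2-SVP, in electronic energy: the two values count as about the same. Finally, the barrier, counted from the reactant at its lowest located minimum, moves by 0.2 kcal/mol on the way from the gas phase into the SMD (solvation model based on density) continuum model of toluene, at B3LYP-D3(BJ)/def2-SVP, in electronic energy: the two values count as about the same.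

That leaves where the step leads. The path shows a reaction energy of -0.1 kcal/mol at ωB97M-V/def2-TZVP//B3LYP-D3(BJ)/def2-SVP in the gas phase, in electronic energy, between the minima at the two ends of the path. The two isomers show a reaction energy of -0.1 kcal/mol at ωB97M-V/def2-TZVP//B3LYP-D3(BJ)/def2-SVP in the gas phase, in electronic energy, between the reactant and the product, each at its lowest located minimum. The geometries' own method gives a reaction energy of 0.2 kcal/mol at B3LYP-D3(BJ)/def2-SVP in the gas phase, in electronic energy, between the minima at the two ends of the path. The blind forecast of -4.0 kcal/mol for the reaction energy in electronic energy between the reactant and the product, each at its lowest located minimum at ωB97M-V/def2-TZVP//B3LYP-D3(BJ)/def2-SVP in the gas phase was 3.9 kcal/mol too low.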